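I start with what the drawing gives me, two ketenes: `O=[C:8]=[CH:7]F` and `O=[C:4]=[CH:3]C(F)(F)F`. In the fluorine partner, C7 carries one hydrogen and one fluorine, and it is double-bonded to the carbonyl carbon C8. In the other partner, C3 carries one hydrogen and a trifluoromethyl group, and it is double-bonded to the carbonyl carbon C4. The two carbonyl carbons, C8 and C4, carry no substituent beyond their oxygen and their carbon neighbour. The fluorine stands directly on C7. The trifluoromethyl group is attached to C3 through its own carbon.

As drawn, from left to right, this step is a [2+2] cycloaddition of two ketenes to a cyclobutane-1,3-dione.

The product `O=[C:8]1[C@@H:7](F)[C:4](=O)[C@@H:3]1C(F)(F)F` is a ring of four carbons. Going round it, C8 is joined to C7, C7 to C4, C4 to C3, and C3 back to C8. The two carbonyl groups stand opposite each other in the ring, and the fluorine and the trifluoromethyl group occupy the other two positions. Each of those two carbons keeps its hydrogen.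

Two bonds form. The new bond C7-C4 joins the fluorine-bearing carbon to the carbonyl carbon of the other ketene. The new bond C8-C3 joins the remaining carbonyl carbon to the carbon with the trifluoromethyl group. C7-C8 drops to a single bond, and C3-C4 drops to a single bond.

As someone who has to plan around this step, I want three things answered. Where on the path does the transition state lie? How high is it? And do the two new bonds form as a pair, or one after the other?

Two conventions come next: energies are given in electronic energy at B3LYP-D3(BJ)/def2-SVP in the gas phase, unless something else is named, and a barrier is counted from the complex of the two partners. For the bonds, the charges are IAO charges and the bond orders are of Wiberg's kind, in the IAO basis.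

The distances to watch are the two between the partners, C7 to C4 and C8 to C3. In the calculation, at 2% of the stretch of the path in which the bonds change the electronic energy at B3LYP-D3(BJ)/def2-SVP in the gas phase is 9.1 kcal/mol above the complex of the two partners, with C7-C4 at 2.41 Å (bond order 0.10), C8-C3 at 3.01 Å (0.01).

Now to the top of the climb. Where does it stand? The transition state lies at 33% of the stretch of the path in which the bonds change, and judged by how far the bond changes have come, the transition state is central.

How high is that point? The calculation has a barrier in electronic energy above the complex of the two partners at B3LYP-D3(BJ)/def2-SVP in the gas phase that comes to 18.0 kcal/mol. Beside it stands a barrier in electronic energy above the complex of the two partners at ωB97M-V/def2-TZVP//B3LYP-D3(BJ)/def2-SVP in the gas phase that comes to 19.2 kcal/mol.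

How many stages does the path have? The path runs in one stage.

Do the two new bonds form as a pair, or one after the other? Along the path C7-C4 changes before C8-C3. The marks for each bond on the path tell where: C7-C4 is half changed at 22% of the stretch of the path in which the bonds change, and C8-C3 is half changed at 58% of that stretch.

Past the transition state, the distance to watch is C8 to C3, the pair that closes the ring. At 75% of the stretch of the path in which the bonds change the electronic energy at B3LYP-D3(BJ)/def2-SVP in the gas phase is 5.6 kcal/mol above the complex of the two partners, with C7-C4 at 1.56 Å (bond order 0.87), C8-C3 at 2.02 Å (0.60).

At 75% of that stretch the path is not yet at its end: the energy there lies 34.5 kcal/mol above the minimum at the product end of the path. The step has a reaction energy in electronic energy between the minima at the two ends of the path at B3LYP-D3(BJ)/def2-SVP in the gas phase that comes to -28.9 kcal/mol.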